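In `O=[S:3]1(=O)[CH2:2][C:6](OC(F)(F)F)=[C:9](C(F)(F)F)[CH2:5]1>>O=[S:3]=O.FC(F)(F)O[C:6](=[CH2:2])[C:9](C(F)(F)F)=[CH2:5]`, the bonds that have to break are C2-S3 and C5-S3. As drawn, from left to right, this step is a cheletropic loss of sulfur dioxide from a 3-sulfolene to a diene. No bond has to form between atoms that are unbonded in the reactant. The reactant is a five-membered ring made up of S3, C2, C6, C9 and C5. S3 bears two doubly bonded oxygen atoms and has the two methylene carbons C2 and C5 as its ring neighbours. C6 and C9, the other two ring atoms, share a carbon-carbon double bond, and each of them carries one substituent. C6 bears a trifluoromethoxy group, attached through its oxygen atom, and C9 bears a trifluoromethyl group, attached through its carbon atom. C2 is bonded to C6 and C5 is bonded to C9, and the two carbons bonded to S3 are not equivalent in the drawing. One product is sulfur dioxide, made up of S3 and its two oxygen atoms. The other product is an open-chain diene with the carbon chain C2, C6, C9, C5, in which C2 and C5 are the two methylene ends. C2-C6 rises to a double bond. C9-C5 rises to a double bond. C6-C9 drops to a single bond. Each barrier stands above the reactant at its lowest located minimum; all barriers rest on electronic energies from B3LYP-D3(BJ)/def2-SVP; no structure was relaxed in a solvent model: each such model acts on the gas-phase geometries as they are. In the gas phase this step's barrier is 19.6 kcal/mol; in a conductor-like polarizable continuum model of toluene it is 20.2 kcal/mol; the shift with the change of medium is +0.6 kcal/mol. In the class as counted, 494 steps, the same change of medium shifts the barrier by +0.7 kcal/mol in the median, and by +0.1 kcal/mol to +1.2 kcal/mol in eight of ten; this step, itself counted, lies within that span. When a further step of the class is taken up, the barrier in the gas phase plus 0.7 kcal/mol serves as the estimate of the one in the conductor-like model of toluene, plus or minus 0.6 kcal/mol, the span's greatest distance from the median; the margin tells how well the one medium's barrier can stand in for the other's, nothing on the continuum model's accuracy; at 0.6 kcal/mol the margin is over half of the median's 0.7 kcal/mol: the rule says which way the barrier shifts rather than how far. For the step at hand, 19.6 kcal/mol plus 0.7 kcal/mol gives 20.3 kcal/mol; the calculation in the conductor-like model of toluene gives 20.2 kcal/mol; the two lie 0.1 kcal/mol apart, inside the margin; with nothing added the gap would be 0.6 kcal/mol. On the same geometries the more reliable ωB97M-V/def2-TZVP gives this step a gas-phase barrier of 33.2 kcal/mol.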